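`C[C@@H:8]1[CH:3]=[C:7](c2ccccc2Cl)[CH2:6][N:4]=[N:1]1>>C/[CH:8]=[CH:3]\[C:7](c1ccccc1Cl)=[CH2:6].[N:4]#[N:1]`

`C[C@@H:8]1[CH:3]=[C:7](C(=O)C(F)(F)F)[CH2:6][N:4]=[N:1]1>>C/[CH:8]=[CH:3]\[C:7](C(=O)C(F)(F)F)=[CH2:6].[N:4]#[N:1]`

Taken from left to right as drawn, each of the two reactions is a retro-Diels-Alder loss of dinitrogen from a 3,6-dihydropyridazine to a diene.

The single change between the two structures is the group on C7: a 2-chlorophenyl group in the 2-chlorophenyl member, a trifluoroacetyl group in the trifluoroacetyl member. The left-hand side of each reaction is one molecule built on a six-membered ring. Around that ring run C8, C3, C7, C6, N4 and N1, with a double bond between C3 and C7 and another between N4 and N1. The right-hand side is two molecules, an open-chain diene and dinitrogen. In both reactions C8-N1 and C6-N4 break, which opens the ring. C8-C3 rises to a double bond, as does C7-C6, while C3-C7 drops to a single bond, and N4-N1 is a triple bond on the right-hand side. On each side the group sits on C7, an atom of both C3-C7 and C7-C6, and next to C6, one end of a broken bond. C3 stands between C7 and C8, the carbon end of the other broken bond. In the 2-chlorophenyl member a ring carbon of the group is bonded to C7, and chlorine sits on the adjacent ring carbon. In the trifluoroacetyl member the carbonyl carbon is bonded to C7, and the three fluorine atoms sit on the carbon beyond it.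

Gas phase and electronic energy are common to the four reaction energies; lower means more negative or less positive, and a lower member is named only where the two differ by more than 1.0 kcal/mol; for both members the reaction energy is taken between the separate, relaxed molecules of the two sides, right-hand side less left-hand side; the four numbers rest on the structures optimised at B3LYP-D3(BJ)/def2-SVP.

At B3LYP-D3(BJ)/def2-SVP the 2-chlorophenyl member shows a reaction energy of -28.3 kcal/mol, the trifluoroacetyl member one of -26.9 kcal/mol; the 2-chlorophenyl member's reaction energy is the lower of the two, by 1.4 kcal/mol.

At ωB97M-V/def2-TZVP the reaction energy of the 2-chlorophenyl member is -32.7 kcal/mol and that of the trifluoroacetyl member -33.1 kcal/mol; neither is named as the lower, since 0.4 kcal/mol is too close to call.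

Run the trifluoroacetyl member's reaction forwards and the 2-chlorophenyl member's backwards, on paper: the energy of that exchange is the trifluoroacetyl member's reaction energy less the 2-chlorophenyl member's.

Putting ωB97M-V/def2-TZVP in place of B3LYP-D3(BJ)/def2-SVP shifts the 2-chlorophenyl member's reaction energy by -4.4 kcal/mol and the trifluoroacetyl member's by -6.2 kcal/mol; with its sign, the difference is +1.4 kcal/mol before and -0.4 kcal/mol after the change, 1.8 kcal/mol apart.

For 315 counted pairs from 253 reactions of the class, signs aside, the median is 4.5 kcal/mol for a reaction energy's shift and 0.5 kcal/mol for a difference's change, and 1.2 kcal/mol bounds the change in eight pairs out of ten; a lower member can be named at B3LYP-D3(BJ)/def2-SVP in 240 pairs: at ωB97M-V/def2-TZVP the same member is lower in 201, the other in none, and the call is too close in 39; this pair was itself counted for the class.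

In the case of one more pair from this class, estimate the difference at ωB97M-V/def2-TZVP by the one at B3LYP-D3(BJ)/def2-SVP; eight times out of ten the two lie within 1.2 kcal/mol; of the 240 ranked pairs the ranking survives in 201; single reaction energies are shifted at least twice as much, 4.5 kcal/mol against 0.5 kcal/mol in the median; the 1.2 kcal/mol reflects how the differences scatter, not how accurate either level is.

In this pair the difference changes by 1.8 kcal/mol, outside the rule's 1.2 kcal/mol; the 2-chlorophenyl member lies lower at B3LYP-D3(BJ)/def2-SVP, while at ωB97M-V/def2-TZVP no lower member can be named.

How often such an estimate holds was counted on some computed cases of the class; for further cases it may hold less often.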